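Which bonds have to change in `N#CC[C:4]1=[CH:1][C@H:6](c2ccccc2)[S:8](=O)(=O)[CH2:2]1>>N#CC[C:4](/[CH:1]=[CH:6]/c1ccccc1)=[CH2:2].O=[S:8]=O`? Two bonds break as drawn, C6-S8 and C2-S8, and none forms. C6-C1 rises to a double bond, C4-C2 rises to a double bond, and C1-C4 drops to a single bond.

What do the atoms start as, and what do they end as? The reactant `N#CC[C:4]1=[CH:1][C@H:6](c2ccccc2)[S:8](=O)(=O)[CH2:2]1` holds a five-membered ring of C4, C1, C6, S8 and C2. C6 bears the phenyl group, C4 bears the cyanomethyl group, and S8 bears two oxygens. The ring opens on both carbon sides of S8. The sulfur leaves with its oxygens as `O=S=O`, and the carbons remain as the diene `C=C(/C=C/c1ccccc1)CC#N`. The step drawn here, read from left to right, is a cheletropic loss of sulfur dioxide from a 3-sulfolene to a diene.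

Where do the structures of the path come from? The saddle point and the minima on both sides were optimised at B3LYP-D3(BJ)/def2-SVP, and each other level named here is a single point on those geometries. That leaves the open questions. How high is the barrier at each level, what does the reaction energy come to, and how far do the numbers differ from one level to the next?

How high is the barrier at the geometry's own level? Throughout, energies are given in electronic energy at B3LYP-D3(BJ)/def2-SVP in the gas phase, unless something else is named, and a barrier is counted from the reactant at its lowest located minimum. The calculation gives a barrier of 15.5 kcal/mol in electronic energy above the reactant at its lowest located minimum at B3LYP-D3(BJ)/def2-SVP in the gas phase. The step itself has a reaction energy in electronic energy between the separate, relaxed molecules of the two sides at B3LYP-D3(BJ)/def2-SVP in the gas phase that comes to 3.8 kcal/mol.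

The first single point comes next: what does B3LYP/6-31G(d) give? This single point yields a barrier of 16.0 kcal/mol in electronic energy above the reactant at its lowest located minimum at B3LYP/6-31G(d)//B3LYP-D3(BJ)/def2-SVP in the gas phase. For the step there is a reaction energy in electronic energy between the separate, relaxed molecules of the two sides at B3LYP/6-31G(d)//B3LYP-D3(BJ)/def2-SVP in the gas phase that comes to -2.0 kcal/mol. And set against the geometry's own level? In electronic energy in the gas phase, the change from B3LYP-D3(BJ)/def2-SVP to B3LYP/6-31G(d)//B3LYP-D3(BJ)/def2-SVP moves the barrier, counted from the reactant at its lowest located minimum, by 0.5 kcal/mol, which counts as about the same.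

Which numbers belong to B3LYP-D3(BJ)/def2-TZVP, where the basis set is another one? Its single point comes out as a barrier of 19.3 kcal/mol in electronic energy above the reactant at its lowest located minimum at B3LYP-D3(BJ)/def2-TZVP//B3LYP-D3(BJ)/def2-SVP in the gas phase. The step carries a reaction energy in electronic energy between the separate, relaxed molecules of the two sides at B3LYP-D3(BJ)/def2-TZVP//B3LYP-D3(BJ)/def2-SVP in the gas phase that comes to 7.7 kcal/mol. How large is the shift here? In electronic energy in the gas phase, the change from B3LYP-D3(BJ)/def2-SVP to B3LYP-D3(BJ)/def2-TZVP//B3LYP-D3(BJ)/def2-SVP raises the barrier, counted from the reactant at its lowest located minimum, by 3.8 kcal/mol.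

One more functional remains, on the basis set of the geometry's own level: what does PBE0-D3(BJ)/def2-SVP give? The single point there delivers a barrier of 22.2 kcal/mol in electronic energy above the reactant at its lowest located minimum at PBE0-D3(BJ)/def2-SVP//B3LYP-D3(BJ)/def2-SVP in the gas phase. For the step as drawn, the calculation has a reaction energy in electronic energy between the separate, relaxed molecules of the two sides at PBE0-D3(BJ)/def2-SVP//B3LYP-D3(BJ)/def2-SVP in the gas phase that comes to 14.9 kcal/mol. And the shift at this last single point? In electronic energy in the gas phase, the change from B3LYP-D3(BJ)/def2-SVP to PBE0-D3(BJ)/def2-SVP//B3LYP-D3(BJ)/def2-SVP raises the barrier, counted from the reactant at its lowest located minimum, by 6.7 kcal/mol. Outside that comparison, ωB97M-V/def2-TZVP, which benchmarks usually find more accurate, gives this step a barrier of 29.1 kcal/mol and a reaction energy of +13.3 kcal/mol on the same geometries.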